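Each reacting atom can be read off the two partners along with its neighbours. In `[CH:2]#[N+:5][S-:3]`, a nitrile sulfide, C2 bears one hydrogen and has a triple bond to N5; N5 carries the formal positive charge and S3, at the other end of the chain, the formal negative charge. In `O=C/[CH:4]=[CH:9]/c1ccco1`, C4 bears a formyl group and C9 a furan ring, joined through the ring carbon next to the ring oxygen; each of these two alkene carbons also bears one hydrogen, and the formyl group and the furan ring stand trans across the double bond. Written with its labels, the reaction is `[CH:2]#[N+:5][S-:3].O=C/[CH:4]=[CH:9]/c1ccco1>>O=C[C@H:4]1[CH:2]=[N:5][S:3][C@@H:9]1c1ccco1`.

The nitrile sulfide offers a chain of three atoms, C2, N5 and S3, whose two ends are C2 and S3; the aldehyde offers the two alkene carbons C4 and C9. Joining the ends of the chain to these two carbons closes a ring. The product as drawn has a five-membered ring of one sulfur, one nitrogen and three carbons. Its connectivity fixes the pairing: C2 meets C4 and S3 meets C9. Hence sulfur stands on the carbon that bears the furan ring, and the former end carbon of the chain stands next to the carbon that bears the formyl group. Two bonds form, C2-C4 and S3-C9, in the same step. C4 and C9 are stereocentres in the product, each with four different groups. N5 and S3 bear no formal charge there. The furan ring and the formyl group are drawn unchanged on both sides of the arrow, so neither of them takes part in the bonds that change.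

Energies are electronic, at B3LYP-D3(BJ)/def2-SVP; the barrier is counted from the complex of the two partners; each number in a solvent rests on single points at the gas-phase geometries and is set against the gas phase; 0.5 kcal/mol or less counts as about the same. The calculation gives this step a barrier of 12.6 kcal/mol in the gas phase. The conductor-like model raises the barrier by 1.2 kcal/mol in acetonitrile and raises it by 0.7 kcal/mol in toluene. SMD raises the barrier by 0.6 kcal/mol in acetonitrile and raises it by 0.7 kcal/mol in toluene. Between the conductor-like model and SMD the barrier differs most for acetonitrile: by 0.6 kcal/mol, SMD's being the lower. Charges are IAO charges. The labelled atoms are, as drawn, C2, N5 and S3 of the nitrile sulfide and the alkene carbons C4 and C9 of the aldehyde; at them C2-C4 and S3-C9 form, C2-N5 drops to a double bond and C4-C9 drops to a single bond. Signs aside, the labelled atoms bear about as much charge at the transition state as at the reactant end of the path. Take 100 steps computed alike whose labelled atoms bear about as much charge, signs aside, at the transition state: acetonitrile in the conductor-like model lowers the barrier in 46 of them, leaves it about the same in 36 and raises it in 18; this step is among the 18 with the higher barrier; in SMD acetonitrile raises this step's barrier.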